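The moving part in each structure is the bond between a carbonyl carbon and an amide nitrogen that carries a hydrogen and an aromatic ring. The structure `[O:4]=[C:1]([NH:5][c:6]1c(Cl)cncc1Cl)[c:2]1cc2c(cc1)c(C)cn2CC1CCCCC1`, compound P, has C1 bearing O4 and joined through C2 to the benzene part of an indole; N5 holds H5 and C6, a pyridine carbon whose neighbouring ring carbons each bear chlorine. The structure `c1([C:8](=[O:10])[NH:9][c:11]2c(cccc2)Cl)c(C)n(nn1)-c1ccc(cc1)CC`, compound Q, has C8 bearing O10 and joined to a carbon of a triazole ring; N9 holds H9 and C11, a benzene ring carbon with chlorine on a single neighbouring carbon. Each shows a rotation around the carbon-nitrogen bond in an N-aryl amide. The drawings share the carbonyl oxygen, the hydrogen on nitrogen and an aromatic ring on that nitrogen. They differ in the groups around the moving bond: an indole carbon against a triazole carbon on the carbonyl side, and a pyridine with chlorine on both flanks against a benzene ring with chlorine on a single flank on the nitrogen side. Behind energies and structures stands OrbMol v2, a neural network potential. Before the turn C6 of compound P stands on the side of O4, and after the turn H5 does. C1-N5 of compound P moves from 1.40 Å through 1.46 Å in the transition structure to 1.40 Å. A turn about C2-C1 of compound P comes with the motion, and the group joined through N5-C6 of compound P turns as well. Barriers count from the starting form, in gas-phase electronic energy. The path crosses a barrier of 8.9 kcal/mol for compound P. One starting conformer of each molecule was followed. The end of compound P lies at 0.5 kcal/mol against the start, which counts as level. C11 and H9 of compound Q trade places: C11 is on the side of O10 before the turn, H9 after the turn. Before the turn C8-N9 of compound Q is 1.36 Å, at the transition state 1.44 Å, after the turn 1.37 Å. A turn about N9-C11 of compound Q comes with the motion. This turn demands a climb of 15.3 kcal/mol to the saddle point for compound Q. The step of compound Q ends 3.9 kcal/mol above its start. The barrier of compound Q is 6.4 kcal/mol higher than that of compound P. A cyclohexylmethyl group on the indole nitrogen of compound P and an ethylphenyl group on a triazole nitrogen of compound Q both stand away from the turning bond, as does the methyl group on the indole ring system. These molecules differ in more than the groups beside the axis. Every figure here comes from the same source. The potential approximates ωB97M-V with def2-TZVPD. The path in each case runs from the starting form over the saddle point to the turned form. One way over the top was found per molecule, and others may exist.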